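I start with what is drawn. One partner is `CC(=O)[C:6]#[N+:2][O-:9]`. C6 carries an acetyl group on one side and is triply bonded to N2 on the other. N2 bears the formal positive charge, O9 the formal negative charge. The three atoms C6, N2 and O9 stand in a row.

The other partner is `c1cc([CH:5]=[CH2:1])cs1`. C5 and C1 share a double bond. C5 holds a thiophene ring, attached at a carbon that is not next to sulfur. C1 is a plain methylene end with nothing else on it.

The product is `CC(=O)[C:6]1=[N:2][O:9][CH2:1][C@@H:5]1c1ccsc1`. I read off the changes. C6-C5 forms. O9-C1 forms. That makes two new bonds. C6-N2 is drawn triple on the left and double on the right. C5-C1 drops to a single bond. The acetyl carbon end has gone to the carbon with the thiophene ring, and the oxygen has gone to the methylene end. C5 is now a stereocentre. The formal charges on N2 and O9 are gone.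

At the saddle point the reacting atoms C6, N2, O9, C1 and C5 form a ring of five atoms.

Now I need an energy, and I fix the convention: what follows is electronic energy at B3LYP-D3(BJ)/def2-SVP in the gas phase wherever nothing else is named, with each barrier counted from the separated molecules. The saddle point and the minima were optimised at this level, and all other levels are single points on those structures.

What is open? How high is the barrier at the geometry's own level? What does each of the other three levels do to it?

I commit to the starting value. The calculation finds a barrier in electronic energy above the separated molecules at B3LYP-D3(BJ)/def2-SVP in the gas phase that comes to 6.4 kcal/mol.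

The shifts come next, one level after another. In electronic energy in the gas phase, the change from B3LYP-D3(BJ)/def2-SVP to ωB97M-V/def2-TZVP//B3LYP-D3(BJ)/def2-SVP raises the barrier, counted from the separated molecules, by 4.1 kcal/mol. I move on to the next name. In electronic energy in the gas phase, the change from B3LYP-D3(BJ)/def2-SVP to ωB97X-D/6-311+G(d,p)//B3LYP-D3(BJ)/def2-SVP raises the barrier, counted from the separated molecules, by 4.4 kcal/mol. Same name of functional, other basis set. In electronic energy in the gas phase, the change from B3LYP-D3(BJ)/def2-SVP to ωB97X-D/def2-TZVP//B3LYP-D3(BJ)/def2-SVP raises the barrier, counted from the separated molecules, by 6.4 kcal/mol.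

Then the barriers themselves, in the same order. For the first of the three levels I note a barrier in electronic energy above the separated molecules at ωB97M-V/def2-TZVP//B3LYP-D3(BJ)/def2-SVP in the gas phase that comes to 10.6 kcal/mol. For the second, the single points give a barrier in electronic energy above the separated molecules at ωB97X-D/6-311+G(d,p)//B3LYP-D3(BJ)/def2-SVP in the gas phase that comes to 10.9 kcal/mol. For the third, the result is a barrier in electronic energy above the separated molecules at ωB97X-D/def2-TZVP//B3LYP-D3(BJ)/def2-SVP in the gas phase that comes to 12.8 kcal/mol.

What about the energy of the whole step? The optimised structures yield a -44.0 kcal/mol reaction energy in electronic energy between the separate, relaxed molecules of the two sides at B3LYP-D3(BJ)/def2-SVP in the gas phase. Next comes a -51.7 kcal/mol reaction energy in electronic energy between the separate, relaxed molecules of the two sides at ωB97M-V/def2-TZVP//B3LYP-D3(BJ)/def2-SVP in the gas phase. After that I write down a -49.0 kcal/mol reaction energy in electronic energy between the separate, relaxed molecules of the two sides at ωB97X-D/6-311+G(d,p)//B3LYP-D3(BJ)/def2-SVP in the gas phase. The row closes with a -46.8 kcal/mol reaction energy in electronic energy between the separate, relaxed molecules of the two sides at ωB97X-D/def2-TZVP//B3LYP-D3(BJ)/def2-SVP in the gas phase.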